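In the step `COC(=O)O[C:6]1=[C:9](C(F)(F)F)[C@H:2]2CC[C@@H:4]1[C:5]2=[O:3]>>COC(=O)O[C:6]1=[CH:4]CC[CH:2]=[C:9]1C(F)(F)F.[C-:5]#[O+:3]`, C2-C5 and C4-C5 have to break, and no pair of previously unbonded atoms is joined. The step drawn here, read from left to right, is a cheletropic loss of carbon monoxide from a cyclic ketone to a diene. C5 is the carbonyl carbon of a one-carbon bridge: it is bonded to C2, to C4 and to O3, and it departs with O3 as carbon monoxide. The bicyclic ketone also holds a six-membered carbocycle, and this ring survives in the product. The two ends of the bridge have different neighbours. C2 is bonded to C9, which bears the trifluoromethyl group, while C4 is bonded to C6, which bears the methyl carbonate group through its oxygen. The remaining bonds are redrawn in the same step: C2-C9 rises to a double bond, C6-C4 rises to a double bond, C9-C6 drops to a single bond and C5-O3 rises to a triple bond.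

Several questions are open. Do the different neighbours give the two breaking bonds different lengths at the saddle point? How far has each bond changed there, and where does that point lie between the ketone and the diene? By bond order is meant the Wiberg bond order in the IAO basis, by charge the IAO charge, at B3LYP-D3(BJ)/def2-SVP. The optimised reactant has C2-C5 measuring 1.55 Å at the reactant end of the path and C4-C5 measuring 1.55 Å. The saddle point shows lengths of 2.06 Å for C2-C5 and 2.14 Å for C4-C5 at the transition state. For the electron sharing in these two bonds, the bond order of C2-C5 at the transition state, 0.42, and that of C4-C5, 0.37, are about the same. Measured as progress, C2-C5 stands at 54% of its change in bond order at the transition state, and C4-C5 stands at 59% of its change in bond order. The two breaking bonds have made 57% of their change in bond order on average, and the transition state is central. Along the whole route, the path has a single stage.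

What of the bonds that are only redrawn? The ring bonds at this point carry a C2-C9 bond order of 1.34 at the transition state, a C6-C4 bond order of 1.37 and a C9-C6 bond order of 1.33. The departing unit has a C5-O3 bond order of 2.26. How does the charge on the departing carbon respond? In the calculation, C5 carries 0.40 e on C5 at the reactant end of the path and 0.20 e on C5 at the transition state.

How high is the climb to this saddle point, and where does the step end? Energies are given in electronic energy at ωB97M-V/def2-TZVP//B3LYP-D3(BJ)/def2-SVP in the gas phase and a barrier is counted from the minimum at the reactant end of the path, unless something else is named. The calculation gives a barrier that comes to 36.7 kcal/mol in electronic energy above the minimum at the reactant end of the path at ωB97M-V/def2-TZVP//B3LYP-D3(BJ)/def2-SVP in the gas phase. The step closes with a 4.5 kcal/mol reaction energy in electronic energy between the minima at the two ends of the path at ωB97M-V/def2-TZVP//B3LYP-D3(BJ)/def2-SVP in the gas phase.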